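Read the drawing with the groups in view, an amino group and a hydroxyl group on one carbon and a methyl group on one alkene carbon: `N[C:5](O)=[O:3].C[CH:1]=[CH2:6]>>C[CH:1]1[O:3][C:5](N)(O)[CH2:6]1`. In this step a carbon-carbon bond forms, a carbon-oxygen bond forms, a carbon-carbon double bond becomes a single bond and a carbon-oxygen double bond becomes a single bond; the steps of its class, steps that start from two molecules, taken from a public data set and computed anew, all share this pattern of bonds between the same elements. The class takes in which changing bonds share an atom and leaves out all else in a structure; in size the members go up to 10 non-hydrogen atoms. One molecule is carbamic acid. Its carbonyl carbon C5 holds the double bond to O3 and also bears the amino group and the hydroxyl group, which puts three heteroatoms around C5. The other molecule is propene, with its double bond between C1 and C6. C1 is the inner alkene carbon and bears the methyl group and one hydrogen, while C6 is the methylene end with two hydrogens. Each new bond joins an atom of carbamic acid to an atom of propene. The methylene end attaches to the carbonyl carbon: C6-C5 forms. The inner alkene carbon attaches to the carbonyl oxygen: C1-O3 forms. C1-C6 drops to a single bond, and C5-O3 drops to a single bond. At the saddle point the reacting atoms C1, O3, C5 and C6 form a ring of four atoms. The product has a new four-membered ring of three carbons and one oxygen, in which C5 now bears the amino group, the hydroxyl group and two ring atoms, and O3 stands between two carbons. The two barriers are taken from the separated molecules; one level serves throughout, B3LYP-D3(BJ)/def2-SVP, for geometries and harmonic frequencies too; free energies are for ideal gases at 1 atm each, 298.15 K; in this class two molecules meet at the saddle point. To the electronic barrier are added the changes in zero-point energy and thermal enthalpy and the entropy term, which is minus the temperature times the change in entropy. This step has an electronic barrier of 59.3 kcal/mol; in free energy it stands at 72.1 kcal/mol: a correction of +12.8 kcal/mol. Taken alone the entropy term amounts to +13.2 kcal/mol; joining two freely moving molecules into one unit at the saddle point trades translation and rotation for vibration. Four in five of 181 counted steps of the class show a correction from +12.1 kcal/mol to +15.3 kcal/mol, median +13.7 kcal/mol; this step's correction lies inside that range. To estimate a further step of this class, add 13.7 kcal/mol to its electronic barrier and expect to be within 1.6 kcal/mol, as for at least four in five counted steps. 59.3 kcal/mol plus 13.7 kcal/mol makes 73.0 kcal/mol; computed: 72.1 kcal/mol; the gap, 0.9 kcal/mol, lies inside the margin.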